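The question is which bonds change in the step `CCC[N-:8]/[N+:6](C)=[N:5]/C.C[CH:9]=[CH2:3]>>CCC[N:8]1[N:6](C)[N:5](C)[C@H:9](C)[CH2:3]1`, how far they have come at the transition state, and how high the barrier is.

Start with the groups on the reacting atoms. N8 bears a propyl group and the formal negative charge, N6 in the middle of the three nitrogens bears a methyl group and the formal positive charge, and N5 bears a methyl group. On the alkene, C9 carries a methyl group and C3 is a methylene end with no substituent. Partner A is `CCC[N-:8]/[N+:6](C)=[N:5]/C`, which bears N5, N6 and N8, and partner B is `[CH2:3]=[CH:9]C`, which bears C3 and C9. The step drawn here, read from left to right, is a 1,3-dipolar cycloaddition of an azimine to an alkene.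

Reading the drawing, two bonds form, N5-C9 and N8-C3, and a ring of five atoms closes. N5-N6 drops to a single bond, and C9-C3 drops to a single bond. The path treated here is the exo one.

From the structures alone the forecaster reasoned that partner A would act as the nucleophile through its negatively charged end N8. C3 should be the site of attack, with the larger coefficient in the empty orbital of partner B. N5-C9 was expected to lag, since it would join a methyl-bearing carbon to a methyl-bearing nitrogen. The forecaster concluded that N8-C3 should be the shorter bond at the transition state and should stand further along than N5-C9. The forecaster argued that partner A would have to bend and give up some delocalization, and that partner B would bring no activating group to ease the barrier.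

The geometry comes next. The optimised saddle point has N5-C9 at 2.12 Å and N8-C3 at 2.15 Å at the transition state. The forecast of 2.32 Å for N5-C9 came out 0.20 Å too long. The forecast of 2.12 Å for N8-C3 came out 0.03 Å too short, which counts as a hit. The ring in the product then has an N5-C9 distance of 1.46 Å at the product end of the path and an N8-C3 distance of 1.48 Å.

How far has each bond come? Bond orders are Wiberg bond orders in the IAO basis and charges are IAO charges, at B3LYP-D3(BJ)/def2-SVP. The forming bonds show N5-C9 with a bond order of 0.39 at the transition state and N8-C3 with a bond order of 0.40. Within the two partners the same structure has N5-N6 with a bond order of 1.25, N8-N6 with a bond order of 1.28 and C9-C3 with a bond order of 1.49. N5-C9 stands at 40% of its change in bond order, and N8-C3 stands at 41% of its change in bond order. The blind forecast that N8-C3 would be further along than N5-C9 at the transition state does not hold: at the transition state, N8-C3 and N5-C9 are about equally far along. Along the path N8-C3 and N5-C9 change together, and the path runs in one stage. As for its place between reactant and product, the saddle point is central.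

Now the energies. Here the level is ωB97M-V/def2-TZVP//B3LYP-D3(BJ)/def2-SVP in the gas phase, energies are told in electronic energy and a barrier is measured from the complex of the two partners, save where something else is named. What does it cost to bend each partner into shape? The electronic distortion energy of partner B at B3LYP-D3(BJ)/def2-SVP in the gas phase, 9.3 kcal/mol, is smaller than that of partner A, 20.5 kcal/mol. The 20.5 kcal/mol of electronic energy to distort partner A, the 9.3 kcal/mol of electronic energy to distort partner B and the electronic interaction energy of -15.4 kcal/mol between them add up to the barrier of 14.4 kcal/mol in electronic energy above the separated molecules at B3LYP-D3(BJ)/def2-SVP in the gas phase.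

How high is the step at the level named first? The climb comes out as a barrier of 21.6 kcal/mol at ωB97M-V/def2-TZVP//B3LYP-D3(BJ)/def2-SVP in the gas phase, in electronic energy, above the complex of the two partners. The blind forecast of 18.0 kcal/mol for the barrier in electronic energy above the complex of the two partners at ωB97M-V/def2-TZVP//B3LYP-D3(BJ)/def2-SVP in the gas phase came out 3.6 kcal/mol too low. The step ends with a reaction energy of -30.2 kcal/mol at ωB97M-V/def2-TZVP//B3LYP-D3(BJ)/def2-SVP in the gas phase, in electronic energy, between the minima at the two ends of the path.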